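Trade the ester arm on the nitrogen of an amine-borane for a methoxymethyl arm: what happens to the barrier for passing two hydrogens to an aldehyde, and how do the bonds stand at the transition state on each side?

Start with the drawn reaction of the (methoxycarbonyl)methyl member: `COC(=O)C[NH2+:6][BH3-:4].c1coc(C[CH:8]=[O:1])n1>>COC(=O)C[NH:6][BH2:4].c1coc(C[CH2:8][OH:1])n1`. Nitrogen N6 carries H6, boron B4 carries H4, and the aldehyde is `[O:1]=[CH:8]Cc1ncco1`. The aldehyde has a five-membered ring on its side chain, and no bond of that ring forms or breaks. H4 moves from B4 to the carbonyl carbon C8, and H6 moves from N6 to the carbonyl oxygen O1. So H4-C8 and H6-O1 form, B4-H4 and H6-N6 break, and C8-O1 drops to a single bond.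

The methoxymethyl member takes `[BH3-:4][NH2+:6]COC` in place of `[BH3-:4][NH2+:6]CC(=O)OC`, with the same aldehyde. The one change is the group on N6. N6 is itself a reacting atom: it gives up H6. The atoms of the group gain and lose no bonds.

Two things are open. Which way does the barrier go with this swap, and by how much? And where does each of the four bonds stand at each transition state?

What follows is electronic energy at ωB97M-V/def2-TZVP on geometries from B3LYP-D3(BJ)/def2-SVP in the gas phase, with each barrier counted from the separated molecules, wherever nothing else is named. For this swap, going from the (methoxycarbonyl)methyl member to the methoxymethyl member lowers the barrier in electronic energy above the separated molecules at ωB97M-V/def2-TZVP//B3LYP-D3(BJ)/def2-SVP in the gas phase by 1.7 kcal/mol, from 3.3 kcal/mol to 1.6 kcal/mol.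

Now to the two saddle points. A word on terms: by bond order is meant the Wiberg bond order in the IAO basis, by charge the IAO charge, at B3LYP-D3(BJ)/def2-SVP. The transition state is central in both members.

The changed group stands on N6. The bond to ask about next is H6-N6, and the natural yardstick is B4-H4, the other bond that breaks. At the transition state of the (methoxycarbonyl)methyl member, H6-N6 is less advanced than B4-H4, and at the transition state of the methoxymethyl member, B4-H4 is further along than H6-N6.

What about the two ends of H6? At the transition state of the methoxymethyl member, H6-O1 and H6-N6 are about equally far along.

Then H4, travelling between B4 and C8. B4-H4 and H4-C8 are about equally far along at the transition state of the (methoxycarbonyl)methyl member, and at the transition state of the methoxymethyl member, B4-H4 and H4-C8 are about equally far along.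

Of the two new bonds, which has come further? At the transition state of the (methoxycarbonyl)methyl member, H4-C8 is further along than H6-O1; at the transition state of the methoxymethyl member, H6-O1 is less advanced than H4-C8.

Setting bond progress and the charges on the reacting atoms side by side, the two members are about the same in the mean share of their change in bond order that the four forming and breaking bonds have made, the charge on H6, the charge on N6, the charge on B4, the charge on H4, the charge on C8, the charge on O1 and the synchronicity, all at the transition state.

Where does each reaction end up? The reaction energy in electronic energy between the separate, relaxed molecules of the two sides at ωB97M-V/def2-TZVP//B3LYP-D3(BJ)/def2-SVP in the gas phase for the (methoxycarbonyl)methyl member, -26.3 kcal/mol, is higher than that for the methoxymethyl member, -27.9 kcal/mol.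

One more look at the two barriers, this time from the method that supplied the geometries. The barrier in electronic energy above the separated molecules at B3LYP-D3(BJ)/def2-SVP in the gas phase for the methoxymethyl member, -6.8 kcal/mol, is lower than that for the (methoxycarbonyl)methyl member, -5.4 kcal/mol.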